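The carbons whose bonds change carry their atom labels in the reaction as drawn: `O=[N+]([O-])c1ccc(N2[CH2:6][CH:2]=[CH:5][CH2:9]2)cc1>>O=[N+]([O-])c1ccc(-n2[cH:6][cH:2][cH:5][cH:9]2)cc1.[H][H]`. As drawn, from left to right, this step is a loss of dihydrogen from a five-membered ring (a 1,4-elimination across the ring).

The starting material is a pyrroline with an aryl group on nitrogen. Its five-membered ring holds the nitrogen and four carbons, in the sequence nitrogen, C6, C2, C5, C9, and back to nitrogen. C6 and C9 are the two ring carbons bonded to nitrogen, and each is a methylene carbon carrying two hydrogens. One hydrogen on each is named here after its carbon: H6 on C6 and H9 on C9. The other hydrogen on each of these carbons stays where it is. C2 and C5 stand between them, joined by the ring's one double bond, and each bears one hydrogen. The ring nitrogen has no hydrogen. Its third bond goes to a benzene ring, and that benzene ring carries a nitro group at the para position, drawn with a positive nitrogen, one doubly bonded oxygen and one negative oxygen. The benzene ring, the nitro group and the bond between the ring nitrogen and the benzene ring all stay as drawn.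

Two bonds break, H6-C6 and C9-H9, one on each of the carbons bonded to the ring nitrogen. One bond forms, H6-H9, between the two named hydrogens, and it makes the second product, dihydrogen. Within the ring, C6-C2 rises to a double bond, C5-C9 rises to a double bond, and C2-C5 drops to a single bond. The new ring is a pyrrole, with one hydrogen each on C6 and C9 and the same aryl group on nitrogen.

Both barriers count from the reactant at its lowest located minimum, at B3LYP-D3(BJ)/def2-SVP, with geometries and harmonic frequencies of that level, as an ideal gas at 298.15 K and 1 atm; in this class one molecule passes through the saddle point. Added here are the changes in zero-point energy and thermal enthalpy and the entropy term, which is minus the temperature times the change in entropy. In electronic energy 57.3 kcal/mol, in free energy 51.9 kcal/mol: this reaction's correction comes to -5.4 kcal/mol. 159 reactions counted for the class: a median correction of -4.1 kcal/mol, four in five between -4.8 kcal/mol and -3.7 kcal/mol; here it lies under that range. Among these reactions a correction of -4.1 kcal/mol brought the electronic barrier to the one in free energy, within a margin of 0.7 kcal/mol, in at least four cases in five. 57.3 kcal/mol less 4.1 kcal/mol leaves 53.2 kcal/mol; computed: 51.9 kcal/mol; the gap, 1.3 kcal/mol, lies outside the margin.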